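A: Here is the step: `COc1ccc(/[N:4]=[C:5](\C)[O:7][C:3](C)=O)cc1>>COc1ccc([N:4]([C:5](C)=[O:7])[C:3](C)=O)cc1`. Start at N4. On the left it carries the aryl ring, with a methoxy group para to it, and a double bond to C5.

B: And next to N4?

A: C5 carries a methyl group and O7, and O7 carries C3, the carbon of an acetyl group with its own methyl group and carbonyl oxygen. So the labelled atoms form a chain: N4, C5, O7, C3.

B: What stands on the right?

A: There N4 carries three carbons: the ring carbon, C5 and C3. C5 and C3 are both acetyl carbons now, each with a methyl group and a double bond to oxygen.

B: So the acetyl group on O7 ends up on N4. Which bonds does that take?

A: N4-C3 forms and O7-C3 breaks.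

B: Is that all of it?

A: C5-O7 rises to a double bond and C5-N4 drops to a single bond, in the same step.

B: Do the aryl ring and the methoxy group take part?

A: Neither has a bond that changes as drawn. No hydrogen changes its place, and neither side bears a formal charge. Both sides hold the same atoms, so the step is an isomerisation.

B: Which atoms stay put?

A: O7 stays on C5 and becomes a carbonyl oxygen, while C3 takes its methyl group and its carbonyl oxygen along to N4.

B: How high does the saddle point between these two structures stand?

A: Each number in a solvent rests on single points at the gas-phase geometries, in electronic energy at B3LYP-D3(BJ)/def2-SVP, and is set against the gas phase; the barrier is counted from the minimum at the reactant end of the path; up to 0.5 kcal/mol counts as about the same. The calculation finds a barrier of 16.3 kcal/mol in the gas phase.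

B: In acetonitrile the conductor-like model lowers the barrier by 0.8 kcal/mol and SMD lowers it by 1.1 kcal/mol.

A: In toluene the conductor-like model lowers the barrier by 0.4 kcal/mol and SMD lowers it by 1.1 kcal/mol: the first counts as about the same as in the gas phase.

B: Acetonitrile and toluene leave the barrier about where the other does, 0.4 kcal/mol apart, both in the conductor-like model.

A: By charge is meant the IAO charge.

B: The labelled atoms are N4, the nitrogen bearing the aryl ring; C5, the carbon bearing a methyl group; O7, the oxygen joined to C5; and C3, the acetyl carbon that changes partners: N4-C3 forms, O7-C3 breaks, C5-O7 rises to a double bond and C5-N4 drops to a single bond.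

A: At the transition state the labelled atoms bear about as much charge, signs aside, as at the reactant end of the path. In every 100 steps computed alike whose labelled atoms bear about as much charge, signs aside, at the transition state, acetonitrile in the conductor-like model lowers the barrier in 51, raises it in 16 and leaves it about the same in 33: this step belongs to the 51 with the lower barrier; in SMD acetonitrile lowers this step's barrier.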